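`N#Cc1ccc([C@H:9]2[CH:4]=[CH:6][S:8]2)cc1>>N#Cc1ccc(/[CH:9]=[CH:4]/[CH:6]=[S:8])cc1`

`Fc1ccc([C@H:9]2[CH:4]=[CH:6][S:8]2)cc1>>Fc1ccc(/[CH:9]=[CH:4]/[CH:6]=[S:8])cc1`

One class holds both reactions shown: taken from left to right as drawn, either one is a four-electron ring opening of a 2H-thiete.

The single change between the two structures is the group on C9: the 4-cyanophenyl member carries a 4-cyanophenyl group there, the 4-fluorophenyl member a 4-fluorophenyl group. On the left-hand side of each reaction stands a four-membered ring of S8, C9, C4 and C6, in which C9 is a stereocentre bearing one hydrogen and C4 and C6 share a double bond. On the right-hand side stands an open chain of C9, C4, C6 and S8, with the aryl group at the C9 end and sulfur at the other end. For both reactions the drawing shows the same changes. S8-C9 breaks. S8-C6 rises to a double bond. C4-C9 rises to a double bond, drawn trans. C6-C4 drops to a single bond. The stereocentre at C9 is gone. On each side, the changed group sits directly on C9, an atom whose bonds change. The cyano group and the fluorine atom lie further off, on the phenyl ring at the position opposite its bond to C9.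

Gas phase and electronic energy are common to the four reaction energies; a reaction energy is, for both members, the difference between the reactant and the product, each at its lowest located minimum, left-hand side subtracted from right-hand side; the four numbers rest on the structures optimised at B3LYP-D3(BJ)/def2-SVP; which member has the lower, that is the more negative, reaction energy is said only for differences above 1.0 kcal/mol. At B3LYP-D3(BJ)/def2-SVP the reaction energy of the 4-cyanophenyl member is -13.7 kcal/mol and that of the 4-fluorophenyl member -14.7 kcal/mol; the two differ by 1.0 kcal/mol: too close to call. The 4-cyanophenyl member's reaction energy at ωB97M-V/def2-TZVP amounts to -6.0 kcal/mol, the 4-fluorophenyl member's to -7.1 kcal/mol: a difference of 1.1 kcal/mol, and the 4-fluorophenyl member lies lower. Run the 4-fluorophenyl member's reaction forwards and the 4-cyanophenyl member's backwards, on paper: the energy of that exchange is the 4-fluorophenyl member's reaction energy less the 4-cyanophenyl member's. The step from B3LYP-D3(BJ)/def2-SVP to ωB97M-V/def2-TZVP changes the reaction energy of the 4-cyanophenyl member by +7.7 kcal/mol and that of the 4-fluorophenyl member by +7.6 kcal/mol; with its sign, the difference is -1.0 kcal/mol before and -1.1 kcal/mol after the change, 0.1 kcal/mol apart. In this class, where 120 pairs of 97 reactions are counted, a reaction energy shifts by 6.0 kcal/mol in the median, a difference by 1.1 kcal/mol (sizes only); eight in ten differences change by 1.8 kcal/mol at most; ranking is possible at B3LYP-D3(BJ)/def2-SVP for 87 pairs: at ωB97M-V/def2-TZVP the ranking comes out the same in 77, opposite in none, too close to call in 10; this pair is one of the pairs counted for the class. If a pair is a new one of this class, take the difference at ωB97M-V/def2-TZVP to be its value at B3LYP-D3(BJ)/def2-SVP: within 1.8 kcal/mol of that value eight times out of ten; the ranking is kept in 77 of 87 ranked pairs; for a single reaction energy the median shift is 6.0 kcal/mol: at least twice a difference's 1.1 kcal/mol; the 1.8 kcal/mol reflects how the differences scatter, not how accurate either level is. This pair: a change of 0.1 kcal/mol in the difference, within the 1.8 kcal/mol that covers eight pairs in ten; the call is too close at B3LYP-D3(BJ)/def2-SVP; at ωB97M-V/def2-TZVP the lower reaction energy belongs to the 4-fluorophenyl member.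

How often such an estimate holds was counted on some computed cases of the class; for further cases it may hold less often.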